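Student: Two channels lead from the same two reactants to products whose drawings differ only at one carbon; what, if anything, sets them apart, and how high are the two barriers?

Tutor: Look at the drawn structures before any number. One reactant is `[H]/[N:6]=[CH:1]\O`. Its C1 is double-bonded to N6 and bears a hydroxyl group and a hydrogen, and N6 bears a hydrogen. The other reactant is `C[NH:3][CH:5]=O`. Its N3 bears a methyl group and a hydrogen and is bonded to C5, the carbon of the formyl group.

Now set the reactants beside the product. C5-C1 forms. N3-N6 forms. N3-C5 breaks. C1-N6, drawn double in the reactant, drops to a single bond. The four reacting atoms make a ring of four atoms at the transition state, in both channels. In the product the formyl group stands on C1, and the two nitrogens are joined to each other.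

The list of bonds is the same for both channels, and they are one and the same reaction. Channel 2 is drawn with the product `C[NH:3][NH:6][C@H:1](O)[CH:5]=O`, and channel 1 with `C[NH:3][NH:6][C@@H:1](O)[CH:5]=O`. The two drawings are mirror images, differing in the sense of the stereocentre at C1, which carries four different groups in the product: the hydroxyl group, a hydrogen, N6 and C5. The reaction gives both enantiomers, and any gap between the channels' numbers comes only from the shapes of the structures computed, not from the hand drawn, which is arbitrary.

What would one expect from the structures alone? The forecaster reasoned that neither reactant has a stereocentre. It reasoned that the two approaches to C1 would be mirror images of each other. The forecaster concluded that the two transition states should be mirror images as well, with every length and angle repeated. The two barriers were therefore expected to be equal, and any difference was expected to be numerical noise only.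

To test that we need a convention for the energies: barriers are counted from the separate reactants, each as the data set optimised it on its own; unless something else is named they are given in electronic energy, in the gas phase, at B3LYP-D3/TZVP. The energies are the RGD1 data set's own, at B3LYP-D3/TZVP; the set assigned each saddle point to its reaction with a trained classifier and reports no path followed from any of them at a DFT level; bond orders and charges are ours, at B3LYP-D3(BJ)/def2-SVP on the data set's geometries. For the words on bonds and charges that come below, by bond order is meant the Wiberg bond order in the IAO basis, by charge the IAO charge, at B3LYP-D3(BJ)/def2-SVP on the data set's geometries.

On the two barriers side by side: the blind forecast that the two barriers would come out about the same does not hold for the structures computed: the barrier in electronic energy at B3LYP-D3/TZVP in the gas phase (above the separate reactants, each as the data set optimised it on its own) on channel 1, 81.4 kcal/mol, is higher than that on channel 2, 79.7 kcal/mol. Exact mirror images do have equal energies, so the gap shows only that these structures differ in shape, and it favours neither enantiomer. On the size of the gap: the blind forecast of 0.0 kcal/mol for the gap between the two barriers in electronic energy at B3LYP-D3/TZVP in the gas phase (above the separate reactants, each as the data set optimised it on its own) came out 1.7 kcal/mol too small. Said from the calculation's side, the barrier in electronic energy at B3LYP-D3/TZVP in the gas phase (above the separate reactants, each as the data set optimised it on its own) of channel 2 lies 1.7 kcal/mol below that of channel 1. No winner is named among these channels: the data set holds further channels from this reactant that are not told here.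

What about the product side? There, the reaction energy in electronic energy at B3LYP-D3/TZVP in the gas phase (between the molecules of the two sides, each as the data set optimised it on its own) on channel 1, 29.4 kcal/mol, and that on channel 2, 29.8 kcal/mol, are about the same.

Now the two saddle points themselves. On their place between the two sides, the transition state is central in both channels. On geometry and charges, the two channels are about the same in the C5-C1 distance, the N3-N6 distance, the N3-C5 distance, the charge on C5, the charge on N3, the charge on N6 and the charge on C1, all at the transition state.

Last, how far each bond has changed in the one picture at each saddle point. For channel 2 the calculation finds that at the transition state of channel 2, C5-C1 is further along than N3-C5. For channel 1 it finds that at the transition state of channel 1, N3-C5 is less advanced than C5-C1, and C5-C1 is further along than N3-N6 at the transition state of channel 1.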